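The bonds to be made and broken are named by the atom labels of `[CH2:7]=[N+:2]=[N-:1].CC(C)[C:8](C)=[CH2:5]>>CC(C)[C@:8]1(C)[CH2:7][N:2]=[N:1][CH2:5]1`. The step drawn here, read from left to right, is a 1,3-dipolar cycloaddition of a diazo compound to an alkene. Two bonds form, C7-C8 and N1-C5. No bond is lost outright: C7-N2 drops to a single bond, and C8-C5 drops to a single bond. The reactant on the left is diazomethane, a chain of three heavy atoms: C7 carries two hydrogens and is double-bonded to N2, which bears a formal positive charge, and N2 is double-bonded to the terminal N1, which bears a formal negative charge. The other reactant is an alkene of six carbons, in which the methylene end C5 is double-bonded to C8, and C8 carries a methyl group and an isopropyl group. The product has no formal charges and is a five-membered ring of three carbons and two nitrogens. In it, C8 is bonded to C7 and C5, and both of these are methylene carbons, C7 bonded to N2 and C5 to N1. One set of geometries, optimised at B3LYP-D3(BJ)/def2-SVP, serves both levels; by reaction energy is meant the difference between the separate, relaxed molecules of the two sides; the comparison is of electronic energies in the gas phase. This step's reaction energy reads -34.0 kcal/mol at M06-2X/def2-TZVP and -37.2 kcal/mol at ωB97M-V/def2-TZVP; that is a shift of -3.2 kcal/mol. For this class (719 counted steps), shifts run from -4.9 kcal/mol to -3.6 kcal/mol in eight cases of ten, with a median of -4.3 kcal/mol; this step is among those counted and lies over that span. On a further step of the class, take 4.3 kcal/mol off its reaction energy at M06-2X/def2-TZVP to estimate the one at ωB97M-V/def2-TZVP, allowing 0.7 kcal/mol, that span's farthest reach from its median; it is the shift's spread that the margin measures: how near either level comes to the true value is another matter. Worked on this step, -34.0 kcal/mol less 4.3 kcal/mol makes -38.3 kcal/mol; at ωB97M-V/def2-TZVP the calculation gives -37.2 kcal/mol; the two values lie 1.1 kcal/mol apart, outside the margin.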